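I start with what sits on the metal: `[Pd:5](<-[P:1](C)(C)c1ccccc1)([C@H:6]([CH2:3]c1c(ccc(NC(C(NC(C)(C)C)=O)=O)c1)-c1cnco1)C(OC)=O)[Br:4]>>[PdH:5]<-1(<-[P:1](C)(c2ccccc2)C)(<-[CH:3](=[CH:6]1C(OC)=O)c1cc(ccc1-c1ocnc1)NC(=O)C(=O)NC(C)(C)C)[Br:4]` In the starting complex Pd5 carries dimethylphenylphosphine and bromide. C6 is the alkyl carbon on Pd5, and it carries the ester. C3, its neighbour, carries H3 and an aryl ring bearing an oxazole. Arrows in the drawing mark atoms through which ligands lend electrons to the metal, and neighbouring carbons with arrows are held side-on as one unit. The step is the loss of a beta hydrogen from a palladium alkyl to the metal. What do the bonds do? By the drawing, Pd5-H3 forms, and C3-H3 breaks; C3 joins Pd5 as part of the bound alkene. OrbMol v2 (a neural network potential) gave the energies and structures. At the start H3 and C3 are held by Pd5 in an agostic contact that is not drawn.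

Given the structures, the kind of step and a remark on the starting form, and no number, the forecaster judged the start already primed, with the C3-H3 bond leaning into an open site on Pd5 and already stretched. It saw no ligand that had to leave and no turn about C3-C6 to make, so the step looked like a slide of H3 from carbon to metal while C3 and C6 settled into a bound alkene. It noted the phosphine opposite C6, the strongest donor position, and reasoned that the weak donor bromide left the site across from it hungry for electrons and ready to hold the hydride firmly. It counted the ester on C6 as a help, making the new alkene poor in electrons and a better acceptor from the metal, and the aryl ring on C3 as another, able to stabilise partial positive charge at C3 as the hydride departed. The oxazole beside that ring's link to C3 seemed only a mild hindrance, the geometry being set at the start. It therefore looked for a low barrier, with some cost from losing the agostic contact and from strain in the aryl group. It pictured a saddle point late in metal-hydrogen terms, with Pd5-H3 almost a full bond and C3-H3 heavily stretched.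

Now the calculation. OrbMol v2 imitates ωB97M-V/def2-TZVPD; a small network trained at that level on like steps corrected the electronic energies. I take the energies first. Barriers start from the starting form, in gas-phase electronic energy, except where stated. I find a climb of 2.5 kcal/mol in electronic energy to the saddle point. One initial conformer lies behind the barrier. For the barrier in electronic energy the guess was 5.5 kcal/mol, 3.0 kcal/mol too high. I also get a free energy barrier of 1.4 kcal/mol at 298 K and one atmosphere (low modes after Grimme). The thermal terms stem from the potential without the correction. End minus start comes to 0.4 kcal/mol in electronic energy, and the two count as level. The free energy of the step at 298 K comes to -0.6 kcal/mol. In one direction, forward or back, the barrier lies near the method's error. Electronic energies contain no zero-point energy, while a hydrogen moves in this step.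

Now the bonds. C3-H3 goes from 1.22 Å in the starting form to 1.68 Å at the top of the barrier. On C3-H3 at the transition state the forecaster said 1.50 Å, which is 0.18 Å too short. At the top of the barrier Pd5-H3 is 1.56 Å, in the final form 1.53 Å. The guess of 1.60 Å for Pd5-H3 at the saddle point proved 0.04 Å too long. Pd5-C3 passes from 2.27 Å in the starting form to 2.23 Å at the top of the barrier. At the top of the barrier Pd5-C6 comes to 2.15 Å; it is 2.04 Å in the starting form and 2.25 Å in the final form. C6-C3 goes from 1.48 Å through 1.41 Å at the top of the barrier to 1.37 Å. Pd5-Br4 is 2.44 Å in the starting form, 2.48 Å at the top of the barrier and 2.52 Å in the final form. Pd5-P1 reads 2.28 Å at the top of the barrier, against 2.33 Å in the starting form and 2.24 Å in the final form. At the top of the barrier the angle C3-H3-Pd5 is 87°, in the final form 72°. The bound alkene ends with its two groups on opposite sides of the double bond. At the start C6 stands across Pd5 from P1, at the end the former H3 from Br4, and no rearranged form was calculated. The earlier and later steps of the cycle were not calculated.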